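`C[CH:5]([C:1](O)=[O:4])[C:9](C)(C)O.[OH2:3]`

Study notes, starting from the drawing. C1 is a carboxyl carbon: it carries a hydroxyl group and a doubly bonded oxygen, O4, and its one carbon neighbour is C5. C5 carries a hydrogen and a methyl group, and it stands between C1 and C9. C9 is a tertiary alcohol carbon, with two methyl groups and a hydroxyl group beside its bond to C5. The partner is a single water molecule, whose O3 and H3 are the reacting atoms. The reaction as drawn: `C[CH:5]([C:1](O)=[O:4])[C:9](C)(C)O.[OH2:3]>>C[CH:5]([OH:3])[C:1](O)([OH:4])[C:9](C)(C)O`.

A class here gathers steps in which the same bonds change; in this step a carbon-carbon bond forms, a carbon-oxygen bond forms, a hydrogen-oxygen bond forms, a carbon-carbon bond breaks, a hydrogen-oxygen bond breaks and a carbon-oxygen double bond becomes a single bond; its fellow members are steps that start from two molecules, from a public data set, recomputed here. In the steps of one class the same bonds change and the same ones share an atom; the members have at most 10 non-hydrogen atoms.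

Now the same changes by label, for this hydroxy acid and its water. All three species are neutral as drawn, and two molecules give one. At C5, C9-C5 breaks and C5-O3 forms, which gives that carbon an oxygen where it had a carbon. At C1, C1-C9 forms and C1-O4 drops to a single bond. Across the water, O3-H3 breaks and O4-H3 forms. Each of these six bonds joins two neighbours in one closed path, and at the saddle point the reacting atoms form a ring of six atoms: C1, C9, C5, O3, H3, O4. New in the product are a hydroxyl group on C5, built on O3, and a second hydroxyl group on C1, built from O4 and H3. C1 now stands between C5 and C9 and bears four single bonds, two of them to hydroxyl oxygens, and the carbonyl group of the acid is gone.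

B3LYP-D3(BJ)/def2-SVP for energies, geometries and harmonic frequencies alike, ideal gases at 298.15 K and 1 atm each; in this class two molecules meet at the saddle point, and barriers count from the separated molecules. To the electronic barrier are added the changes in zero-point energy and thermal enthalpy and the entropy term, which is minus the temperature times the change in entropy. In electronic energy the barrier is 61.8 kcal/mol, in free energy 71.9 kcal/mol: this step's correction comes to +10.1 kcal/mol. Taken alone the entropy term amounts to +11.3 kcal/mol; joining two freely moving molecules into one unit at the saddle point trades translation and rotation for vibration. Over 33 counted steps of the class: a median correction of +10.9 kcal/mol, +9.7 kcal/mol to +11.7 kcal/mol for four in five; this step's correction lies inside that range. To estimate a further step of this class, add 10.9 kcal/mol to its electronic barrier and expect to be within 1.2 kcal/mol, as for at least four in five counted steps. Checked on this step itself: 72.7 kcal/mol from the rule, 71.9 kcal/mol from the calculation, a distance of 0.8 kcal/mol, inside the margin. With the geometries unchanged, a better level, ωB97M-V/def2-TZVP, gives this step an electronic barrier of 71.2 kcal/mol.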